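`CCC[N:10]1[C:9](=[O:3])[C:8](=[O:4])[CH:5]=[C:1]1c1ccccc1`

What happens to the bonds of this five-membered ring when it gives up carbon monoxide?

Start with the groups at the atoms that react: N10 carries a propyl group, C1 carries a phenyl group, C5 carries one hydrogen, and the neighbouring carbonyl carbons C9 and C8 hold O3 and O4: `CCC[N:10]1[C:9](=[O:3])[C:8](=[O:4])[CH:5]=[C:1]1c1ccccc1>>CCC/[N:10]=[C:1](\c1ccccc1)[CH:5]=[C:8]=[O:4].[C-:9]#[O+:3]`.

As drawn, from left to right, this step is a loss of carbon monoxide from a pyrrole-2,3-dione to an imidoylketene.

The five ring atoms are N10, C9, C8, C5 and C1. C9 is an amide carbon, bonded to N10 on one side and to C8 on the other. C8 is a ketone carbon, bonded to C5, and the double bond of the ring lies between C5 and C1. N10 closes the ring through its single bond to C1.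

Two bonds break, and both end at C9: N10-C9 breaks, and C9-C8 breaks. C9 leaves with O3 as carbon monoxide, where the drawing puts a triple bond between C9 and O3, a negative charge on C9 and a positive charge on O3. The rest of the molecule is an open chain. N10-C1 rises to a double bond, which makes the imine of the product, with N10 bonded only to C1 and the propyl group. C5-C1 drops to a single bond. C8-C5 rises to a double bond. C8 is now bonded to just two atoms, C5 and O4, each by a double bond, and this is the ketene end of the chain.

The structures are the gas-phase ones throughout, and a solvent model is laid on them in single-point calculations; the zero of every barrier is the reactant at its lowest located minimum; one level serves throughout, B3LYP-D3(BJ)/def2-SVP, and the energies are electronic.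

This step has a barrier of 46.4 kcal/mol in the gas phase and one of 49.3 kcal/mol in a conductor-like polarizable continuum model of toluene; that makes a shift of +2.9 kcal/mol.

Across the 245 steps counted in this class, the median shift of the barrier is +2.8 kcal/mol; eight of ten lie between +2.1 kcal/mol and +3.2 kcal/mol; this step, itself counted, lies within that span.

Turning to a further step of this class, to get the barrier in the conductor-like model of toluene, add 2.8 kcal/mol to the one in the gas phase, plus or minus 0.7 kcal/mol, the farthest that the span runs from its median; the margin is on the shift alone, not on how true the continuum model is.

With this step's own numbers the rule reads 46.4 kcal/mol plus 2.8 kcal/mol, or 49.2 kcal/mol, beside 49.3 kcal/mol computed in the conductor-like model of toluene; the two lie 0.1 kcal/mol apart, inside the margin; with nothing added the gap would be 2.9 kcal/mol.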